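`C[C@@H:9]([OH:1])[C@H:6](N)[C:7](=O)O`

What sits on the reacting atoms? C9 carries a methyl group, a hydrogen and the hydroxyl oxygen O1. C6 carries a hydrogen, the amino group and the carboxyl carbon C7. C9 and C6 are joined to each other. Here is the reaction as drawn: `C[C@@H:9]([OH:1])[C@H:6](N)[C:7](=O)O>>C[C@H:9]([C:7](=O)O)[C@@H:6](N)[OH:1]`. I compare the two sides. On the right C9 holds the carboxyl carbon and C6 holds the oxygen. So the two groups have swapped places. Two bonds break: C6-C7 and C9-O1. Two bonds form: C9-C7 and C6-O1. The carbon-carbon bond between C9 and C6 stands on both sides. That much is settled.

What would one expect from this? The forecaster reasoned that such an exchange would be costly. It reasoned that both groups would have to bridge the same carbon-carbon bond at once. The forecaster expected the hydroxyl oxygen to bridge early through its lone pairs. It thought the amino group on C6 would encourage this. The forecaster argued that the carboxyl carbon would lag for want of a lone pair. So C6-O1 should form before C6-C7 breaks. The path should run in two stages, with oxygen bridging and then carbon transfer. It expected a central transition state because the net exchange should be close to thermoneutral.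

Now I walk the path. The level is B3LYP-D3(BJ)/def2-SVP in the gas phase and the energies are given in electronic energy, unless something else is named; a barrier is counted from the minimum at the reactant end of the path. The bond orders are of Wiberg's kind, in the IAO basis. I fix on all four bonds at once, starting on the climb with C6-C7 and C9-O1. At 24% of the stretch of the path in which the bonds change the electronic energy at B3LYP-D3(BJ)/def2-SVP in the gas phase is 63.0 kcal/mol above the minimum at the reactant end of the path, with C9-C7 at 2.47 Å (bond order 0.03), C6-O1 at 2.31 Å (0.03), C6-C7 at 2.07 Å (0.61), C9-O1 at 1.80 Å (0.74).

Where does the transition state lie? The transition state comes at 52% of the stretch of the path in which the bonds change. The blind forecast that the transition state would be central holds: judged by how far the bond changes have come at the transition state, 50% on average (under 40% early, over 60% late), the transition state is central; the per cent of the stretch says where it lies on the way, which is another measure.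

How high is it? The calculation gives a 99.2 kcal/mol barrier in electronic energy above the minimum at the reactant end of the path at ωB97M-V/def2-TZVP//B3LYP-D3(BJ)/def2-SVP in the gas phase. The path itself carries a 94.9 kcal/mol barrier in electronic energy above the minimum at the reactant end of the path at B3LYP-D3(BJ)/def2-SVP in the gas phase. The blind forecast of 68.0 kcal/mol for the barrier in electronic energy above the minimum at the reactant end of the path at B3LYP-D3(BJ)/def2-SVP in the gas phase was 26.9 kcal/mol too low.

Do the bonds change together or one after the other? The blind forecast that the path would run in two stages does not hold: along the path the bonds change in one stage. And the sequence at C6? The forecast that C6-O1 would change before C6-C7 along the path does not hold: along the path C6-C7 changes before C6-O1. I pin it down for that atom: C6-C7 reaches half of its change at 37% of the stretch of the path in which the bonds change, and C6-O1 reaches half of its change at 66% of that stretch. One check on C6 at the saddle point: at the transition state, C6-C7 is further along than C6-O1. And at O1? Along the path C9-O1 changes before C6-O1.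

Now C9-C7 and C6-O1, the two bonds that form. At 99% of the stretch of the path in which the bonds change the electronic energy at B3LYP-D3(BJ)/def2-SVP in the gas phase is 22.8 kcal/mol above the minimum at the reactant end of the path, with C9-C7 at 1.73 Å (bond order 0.85), C6-O1 at 1.66 Å (0.84), C6-C7 at 2.59 Å (0.01), C9-O1 at 2.40 Å (0.02). The point at 99% of that stretch is not the path's end: its energy stands 27.7 kcal/mol above the minimum at the product end of the path. The reaction comes out with a -4.9 kcal/mol reaction energy in electronic energy between the minima at the two ends of the path at B3LYP-D3(BJ)/def2-SVP in the gas phase. At this level and between these minima, the exchange is more downhill than the forecaster's guess of close to thermoneutral.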